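I start from what the forecaster could see. It had the two drawn molecules, the list of bonds that change, the method and the question. It had no energy, no distance and no bond order from the calculation.

Let me set the names down. In this reaction partner A is `[CH:4]#[C:5][CH2:8]C`, which bears C4, C5, H8 and C8, and partner B is `[CH:1]#[C:9]C`, which bears C1 and C9. The whole change is `C[C:9]#[CH:1].C[CH2:8][C:5]#[CH:4]>>C[C:9](=[CH2:1])[CH:4]=[C:5]=[CH:8]C`.

Now I read the drawing. H8 sits on C8, the carbon next to the triple bond of partner A. C8-H8 breaks. C1-H8 forms at the unsubstituted end of partner B. C9-C4 forms, and C9 is the carbon that bears the methyl group. I count the loop: C1, C9, C4, C5, C8 and H8. That is a ring of six atoms. On the product side C4, C5 and C8 stand as an allene.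

Next comes the reasoning toward the guesses. The forecaster reasoned that triple bonds are stiff, so bending their carbons toward the product shape should cost energy. It thought that a linear alkyne would give no easy way to line up the hydrogen with the carbon that receives it. The forecaster expected a little help from the methyl group on C8 as the hydrogen leaves. From these points it guessed its barrier above the complex of the two alkynes.

The position came next. The forecaster argued that the reaction should release energy, since two triple bonds would become a double bond, an allene and a new single bond. The forecaster concluded that the transition state would be central. It pictured the new carbon-carbon bond as well along, and it pictured the hydrogen as roughly midway between its two carbons. Its two guessed distances should be read from that image.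

Now I turn to the calculation, geometry before energy. At the saddle point it gives 1.55 Å for C1-H8 and 2.17 Å for C9-C4 and 1.25 Å for C8-H8 at the transition state. For scale, the broken bond starts from a C8-H8 distance of 1.10 Å at the reactant end of the path. The new bonds finish with a C1-H8 distance of 1.09 Å at the product end of the path and a C9-C4 distance of 1.48 Å.

How far have the bonds changed? A convention is needed for that: bond orders are Wiberg bond orders in the IAO basis and charges are IAO charges, at B3LYP-D3(BJ)/def2-SVP. With it, the three forming and breaking bonds have made 33% of their change in bond order on average at the transition state. Bond by bond, C1-H8 stands at 31% of its change in bond order, C9-C4 stands at 32% of its change in bond order, and C8-H8 stands at 35% of its change in bond order. The calculation also gives a synchronicity of 0.97 at the transition state. As for the shape of the path, the path has a single stage.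

Does charge move between the partners? The calculation says that partner A has given up 0.06 e of charge at the transition state.

Now the energies, and their convention: barriers are counted from the complex of the two partners; unless something else is named they are given in electronic energy, in the gas phase, at ωB97M-V/def2-TZVP//B3LYP-D3(BJ)/def2-SVP. The calculation gives a barrier of 38.7 kcal/mol in electronic energy above the complex of the two partners at ωB97M-V/def2-TZVP//B3LYP-D3(BJ)/def2-SVP in the gas phase. For the whole step it gives a reaction energy of -38.3 kcal/mol in electronic energy between the minima at the two ends of the path at ωB97M-V/def2-TZVP//B3LYP-D3(BJ)/def2-SVP in the gas phase.

I go through the items one at a time. On the hydrogen transfer: the blind forecast of 1.45 Å for C1-H8 at the transition state came out 0.10 Å too short, which counts as a hit. On the carbon-carbon contact: the forecast of 2.15 Å for C9-C4 came out 0.02 Å too short, which counts as a hit. On where the saddle point lies: the blind forecast that the transition state would be central does not hold: the transition state is early. On the height: the blind forecast of 36.0 kcal/mol for the barrier in electronic energy above the complex of the two partners at ωB97M-V/def2-TZVP//B3LYP-D3(BJ)/def2-SVP in the gas phase came out 2.7 kcal/mol too low.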